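Where between reactants and product does the saddle point of this step lie? Keep that question in mind while you read the drawing: `CS(=O)(=O)[C:8]([CH:6]=[CH2:4])=[CH2:5].C/[CH:3]=[CH:2]\[N+](=O)[O-]>>CS(=O)(=O)[C:8]1=[CH:6][CH2:4][C@H:3](C)[C@H:2]([N+](=O)[O-])[CH2:5]1`.

The step drawn here, read from left to right, is a Diels-Alder reaction.

Partner A is `[CH2:4]=[CH:6][C:8](=[CH2:5])S(C)(=O)=O`, which bears C4, C5, C6 and C8, and partner B is `C/[CH:3]=[CH:2]\[N+](=O)[O-]`, which bears C2 and C3.

What has to change? Compare the two sides atom by atom. Two bonds form, C4-C3 and C5-C2, and they close a six-membered ring that holds C8, C6, C4, C3, C2 and C5. C4-C6, C8-C5 and C3-C2 each drop to a single bond, and C6-C8 rises to a double bond. Which groups sit on the reacting atoms? The methylsulfonyl group stands on C8, the methyl group on C3 and the nitro group on C2, while C4 and C5 are the methylene ends of partner A.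

That leaves questions you cannot read off the drawing. How long are the forming bonds at the saddle point? How far has each come? Which partner gives electrons? How high is the climb, and where does the step end?

Take the geometry. The saddle point in the calculation is endo, with the nitro group as the reference, and its reacting atoms form a ring of six atoms. How long are the forming bonds there? The optimised structure has 2.14 Å for C4-C3 and 2.42 Å for C5-C2 at the transition state. Set that beside a C4-C3 distance of 1.54 Å at the product end of the path and a C5-C2 distance of 1.53 Å.

To speak of progress, you need a measure: bond orders are Wiberg bond orders in the IAO basis and charges are IAO charges, at B3LYP-D3(BJ)/def2-SVP. How far has each bond come? C4-C3 has covered 41% of the way to its product bond order at the transition state, and C5-C2 has covered 26% of the way to its product bond order. The two forming bonds have made 34% of their change in bond order on average. And the bonds of the old skeleton? At that same point you find C6-C8 with a bond order of 1.33 and C3-C2 with a bond order of 1.43. Back to where we began: the saddle point is early, and the path has a single stage.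

Which partner gives electrons? Partner A has given up 0.12 e of charge at the transition state, and partner B has taken up 0.12 e of charge at the transition state. What do the frontier orbitals say? The gap from the HOMO of partner A to the LUMO of partner B at B3LYP-D3(BJ)/def2-SVP, 4.9 eV, is smaller than the gap from the HOMO of partner B to the LUMO of partner A at B3LYP-D3(BJ)/def2-SVP, 6.2 eV.

Now the energy. Unless something else is named, an energy here is a free energy (harmonic, 1 atm) at PBE0-D3(BJ)/def2-SVP on geometries from B3LYP-D3(BJ)/def2-SVP in the gas phase and a barrier is counted from the separated molecules. How high is the climb? The calculation gives a 24.8 kcal/mol barrier above the separated molecules, in free energy (harmonic, 1 atm) at PBE0-D3(BJ)/def2-SVP//B3LYP-D3(BJ)/def2-SVP in the gas phase. What does it cost to bend each partner into shape? The electronic distortion energy of partner B at B3LYP-D3(BJ)/def2-SVP in the gas phase, 13.2 kcal/mol, is smaller than that of partner A, 19.9 kcal/mol. The 19.9 kcal/mol of electronic energy to distort partner A, the 13.2 kcal/mol of electronic energy to distort partner B and the electronic interaction energy of -23.1 kcal/mol between them add up to the barrier of 10.0 kcal/mol in electronic energy above the separated molecules at B3LYP-D3(BJ)/def2-SVP in the gas phase. Where does the step end? The calculation closes it with a reaction energy that comes to -43.6 kcal/mol between the separate, relaxed molecules of the two sides, in free energy (harmonic, 1 atm) at PBE0-D3(BJ)/def2-SVP//B3LYP-D3(BJ)/def2-SVP in the gas phase. With the geometries unchanged, a better level, ωB97M-V/def2-TZVP, gives this step an electronic barrier of 17.7 kcal/mol and a reaction energy of -34.9 kcal/mol in free energy.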